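Let us put the reactant on the board: `Cc1occc1N`, and with labels `C[c:8]1o[cH:6][cH:2][c:1]1N`. It is a ring of five atoms, one of them oxygen. C8 sits next to the oxygen and bears the methyl group; C1 bears the amino group; C2 and C6 carry one hydrogen apiece, and C6 is the other neighbour of the oxygen. Now the product, `C[C:8]12O[CH:6]1[CH:2]=[C:1]2N`. Here C8 and C6 are joined directly, so the oxygen, C8 and C6 make a ring of three atoms, and C8, C6, C2 and C1 make a ring of four atoms beside it.

We read the bonds off the two drawings. C8-C6 forms; that is the one new bond. C8-C1 drops to a single bond. C1-C2 rises to a double bond. C6-C2 drops to a single bond. Nothing breaks outright, and the methyl and amino groups stay where they are.

How high is the climb for such a closure across the ring? Before we look at the case itself, we ask what its relatives can tell us. What do the members share?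

The members of the class share this much: C8-C6 forms, and C8-C1 and C1-C2 and C6-C2 change their bond order, from one reactant molecule, in the RGD1 data set, computed anew at B3LYP-D3(BJ)/def2-SVP. Nothing else is shared by rule. The numbers of the class are counted over the 39 reactions of this class from the RGD1 data set that we have computed anew, each with a path of our own that joins its two ends.

For what comes next we need a convention: energies are given in electronic energy at ωB97M-V/def2-TZVP//B3LYP-D3(BJ)/def2-SVP in the gas phase, unless something else is named, and a barrier is counted from the minimum at the reactant end of the path.

How well does such a card do when it is tried on its own members? The test returns a mean absolute error of 5.7 kcal/mol for the card's own estimate of the barrier in electronic energy (the median of the other members), each member left out in turn.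

Now the anchor. Over these reactions we find a median barrier of the class of 86.2 kcal/mol in electronic energy above the minimum at the reactant end of the path. Toward the upper end of the spread stands a 90th-percentile barrier of the class of 91.3 kcal/mol. For the energy between the two ends, the same count yields a median reaction energy of the class of 57.2 kcal/mol in electronic energy.

What does that say for our molecule? Held against the result for the case, the class card's estimate of 86.1 kcal/mol for the barrier in electronic energy above the minimum at the reactant end of the path at ωB97M-V/def2-TZVP//B3LYP-D3(BJ)/def2-SVP in the gas phase, made without this reaction, came out 10.5 kcal/mol too low.

So we write the case's own values next to it. The calculation finds a 96.6 kcal/mol barrier in electronic energy above the minimum at the reactant end of the path at ωB97M-V/def2-TZVP//B3LYP-D3(BJ)/def2-SVP in the gas phase. For the bicyclic product relative to the reactant it has a reaction energy of 56.0 kcal/mol in electronic energy between the minima at the two ends of the path at ωB97M-V/def2-TZVP//B3LYP-D3(BJ)/def2-SVP in the gas phase. As for where the top lies along the path, the saddle point is early.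

That leaves the geometry of the new bond. How close have C8 and C6 come at the top? Among the relatives we have a median C8-C6 length of 1.86 Å at the transition states of the class, framed by a 10th-percentile C8-C6 length of 1.82 Å and a 90th-percentile C8-C6 length of 1.94 Å. The optimised saddle point of our reaction has a C8-C6 distance of 1.80 Å at the transition state. Set against that length, the class card's estimate of 1.86 Å for C8-C6 at the transition state, made without this reaction, came out 0.06 Å too long.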